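`CO[C:6](=[O:1])[N-:5][N+:3]#[C:2]c1ncco1>>CO[c:6]1[o:1][c:2](-c2ncco2)[n:3][n:5]1`

`CO[C:6](=[O:1])[N-:5][N+:3]#[C:2]c1ccc(C(F)(F)F)cc1>>CO[c:6]1[o:1][c:2](-c2ccc(C(F)(F)F)cc2)[n:3][n:5]1`

One class holds both reactions shown: taken from left to right as drawn, either one is a ring closure of an N-acyl nitrile imine to a 1,3,4-oxadiazole.

The oxazol-2-yl member and the 4-(trifluoromethyl)phenyl member share one reacting chain on the left-hand side: C6 carries a methoxy group and the carbonyl oxygen O1 and is bonded to N5, N5 is bonded to N3, and N3 is triple-bonded to C2. N5 bears a formal negative charge and N3 a formal positive charge. The right-hand side of each member is an uncharged five-membered ring. Its atoms, in ring order, are O1, C2, N3, N5 and C6. The new bond is C2-O1, which closes the ring between the two ends of the chain. C2-N3 drops from a triple bond to a double bond, C6-O1 drops to a single bond, and N5-C6 rises to a double bond. The formal charges on N5 and N3 are gone. The one group changed from member to member stands on C2, an atom whose bonds change, on the left-hand side and on the right-hand side alike. In the oxazol-2-yl member it is an oxazole ring, joined to C2 through the ring carbon that lies between its oxygen and its nitrogen. In the 4-(trifluoromethyl)phenyl member it is a benzene ring joined to C2, with the trifluoromethyl group on the ring carbon para to that bond.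

The four numbers rest on the structures optimised at B3LYP-D3(BJ)/def2-SVP, on which the harmonic frequencies are computed at the same level; what is compared throughout is the reaction energy at B3LYP-D3(BJ)/def2-SVP in the gas phase; a difference of 1.0 kcal/mol or less is too close to call; above that, the lower reaction energy is the more negative or less positive one; for both members the reaction energy is taken between the reactant and the product, each at its lowest located minimum, right-hand side less left-hand side; free energy is meant at 298.15 K, with each molecule as an ideal gas at 1 atm.

The reaction energies in electronic energy are -22.5 kcal/mol (the oxazol-2-yl member) and -24.8 kcal/mol (the 4-(trifluoromethyl)phenyl member); the difference comes to 2.3 kcal/mol, and the lower value belongs to the 4-(trifluoromethyl)phenyl member.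

Taken in free energy, the reaction energy is -18.6 kcal/mol in the oxazol-2-yl member's case and -21.0 kcal/mol in the 4-(trifluoromethyl)phenyl member's, so that the 4-(trifluoromethyl)phenyl member lies 2.4 kcal/mol lower.

Subtracting the oxazol-2-yl member's reaction energy from the 4-(trifluoromethyl)phenyl member's gives the energy of a formal exchange: the 4-(trifluoromethyl)phenyl member's reaction forwards, the oxazol-2-yl member's backwards.

Between electronic energy and free energy the shifts in reaction energy are +3.9 kcal/mol for the oxazol-2-yl member, +3.8 kcal/mol for the 4-(trifluoromethyl)phenyl member; with its sign, the difference is -2.3 kcal/mol before and -2.4 kcal/mol after the change, 0.1 kcal/mol apart.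

For 56 pairs from 53 reactions of the class, by size, reaction energies shift by 3.7 kcal/mol in the median and differences change by 0.3 kcal/mol; eight in ten differences change by no more than 0.7 kcal/mol; 30 pairs can be ranked in electronic energy, and in free energy the ranking is unchanged in 29, reversed in none and lost, as too close, in 1; this pair is part of that count.

For a pair of the class that was not counted, the difference in electronic energy is kept as the estimate in free energy, with 0.7 kcal/mol either way covering eight cases out of ten; the lower member stays the lower in 29 of 30 pairs that can be ranked; single reaction energies are shifted at least twice as much, 3.7 kcal/mol against 0.3 kcal/mol in the median; what is measured is the change of the kind of energy, not the error of the harmonic treatment.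

Held against that rule, this pair's difference changes by 0.1 kcal/mol, within the rule's 0.7 kcal/mol; in electronic energy as in free energy, the lower reaction energy belongs to the 4-(trifluoromethyl)phenyl member.

How often such an estimate holds was counted on some computed cases of the class; for further cases it may hold less often.

B3LYP-D3(BJ)/def2-SVP puts the electronic reaction energies too high: on the same geometries ωB97M-V/def2-TZVP gives -33.1 kcal/mol for the oxazol-2-yl member and -34.9 kcal/mol for the 4-(trifluoromethyl)phenyl member.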